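`C[c:8]1[n:9][s:2][c:4](=O)[o:3]1>>C[C:8]#[N+:9][S-:2].O=[C:4]=[O:3]`

`O=[c:4]1[o:3][c:8](-c2ccccc2Cl)[n:9][s:2]1>>O=[C:4]=[O:3].Clc1ccccc1[C:8]#[N+:9][S-:2]`

The pair shown is made of two reactions of a single class: from left to right as drawn, a loss of carbon dioxide from a 1,3,4-oxathiazol-2-one to a nitrile sulfide each time.

Both reactions start from one five-membered ring, running C8, N9, S2, C4, O3 and back to C8, with a further oxygen atom on C4 outside the ring. On the left-hand side of the methyl member and of the 2-chlorophenyl member, this ring is a single neutral molecule. On the right-hand side of each stand two molecules: carbon dioxide, built from C4, O3 and the outer oxygen atom, and a nitrile sulfide, an open chain of C8, N9 and S2 with a formal positive charge on N9 and a formal negative charge on S2. Two ring bonds are gone on the right-hand side, C8-O3 and S2-C4. C8-N9 is a triple bond there, and C4-O3 rises to a double bond. The one group that is changed stands on C8: a methyl group in the methyl member, a 2-chlorophenyl group in the 2-chlorophenyl member. It is attached directly to an atom whose bonds change, on the left-hand side as a substituent of the ring, on the right-hand side at the carbon end of the nitrile sulfide. Its chlorine atom stands on the benzene ring carbon next to the one joined to C8. The carbon dioxide holds none of the group.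

Only the kind of energy changes; level and medium stay B3LYP-D3(BJ)/def2-SVP and the gas phase; reactants and products keep the structures optimised at B3LYP-D3(BJ)/def2-SVP, where their harmonic frequencies are computed as well; a reaction energy is, for both members, the difference between the separate, relaxed molecules of the two sides, left-hand side subtracted from right-hand side; which member has the lower, that is the more negative, reaction energy is said only for differences above 1.0 kcal/mol; zero-point correction means adding, for each molecule, the energy that its harmonic vibrations keep at absolute zero.

The methyl member's reaction energy in electronic energy amounts to 15.0 kcal/mol, the 2-chlorophenyl member's to 10.4 kcal/mol; the two differ by 4.6 kcal/mol, with the 2-chlorophenyl member the lower.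

The methyl member has a reaction energy of 12.2 kcal/mol in the zero-point-corrected energy, the 2-chlorophenyl member one of 8.0 kcal/mol; the difference comes to 4.2 kcal/mol, and the lower value belongs to the 2-chlorophenyl member.

Run the 2-chlorophenyl member's reaction forwards and the methyl member's backwards, on paper: the energy of that exchange is the 2-chlorophenyl member's reaction energy less the methyl member's.

Between electronic energy and the zero-point-corrected energy the shifts in reaction energy are -2.8 kcal/mol for the methyl member, -2.4 kcal/mol for the 2-chlorophenyl member; that takes the difference from -4.6 kcal/mol to -4.2 kcal/mol: a change of 0.4 kcal/mol.

For 189 pairs from 157 reactions of the class, one reaction energy shifts by 2.5 kcal/mol and a pair's difference by 0.1 kcal/mol (median sizes); in eight pairs out of ten the difference changes by 0.1 kcal/mol at most; ranking is possible in electronic energy for 50 pairs: in the zero-point-corrected energy the ranking comes out the same in 48, opposite in none, too close to call in 2; that count includes this pair.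

For a pair of the class that was not counted, the difference in the zero-point-corrected energy can be put equal to the one in electronic energy, a rule that is off by 0.1 kcal/mol or less eight times out of ten; the lower member stays the lower in 48 of 50 pairs that can be ranked; for a single reaction energy the median shift is 2.5 kcal/mol, two times the difference's 0.1 kcal/mol or more; agreement between the two settings is counted; the accuracy of the harmonic treatment is a separate matter.

Held against that rule, this pair's difference changes by 0.4 kcal/mol, outside the rule's 0.1 kcal/mol; the ranking is the same both times: the 2-chlorophenyl member lies lower in electronic energy and in the zero-point-corrected energy.

How often such an estimate holds was counted on some computed cases of the class; for further cases it may hold less often.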